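Which bonds have to be made and broken in `C[C:4](C)=[O+:8][O-:7].Fc1ccccc1C[NH2:3]>>C[C:4](C)([O:8][OH:7])[NH:3]Cc1ccccc1F`?

C4-N3 and O7-H3 are the two bonds that form, and N3-H3 is the one that breaks. As drawn, from left to right, this step is an addition of an N-H bond across a carbonyl oxide.

On the left stand two separate molecules. One of them, `C[C:4](C)=[O+:8][O-:7]`, is the carbonyl oxide, and its reacting atoms form the chain C4, O8, O7. As drawn, O8 in the middle of that chain bears a positive formal charge, and the terminal O7 bears a negative one. Two methyl groups sit on C4, which carries no hydrogen. The other molecule, `[NH2:3]Cc1ccccc1F`, is a primary amine. Its nitrogen N3 carries two hydrogens, and H3 is the one that changes partner. A methylene group links N3 to a benzene ring, and a fluorine stands on the ring carbon next to the point of attachment.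

On the right stands a single molecule, `C[C:4](C)([NH:3]Cc1ccccc1F)[O:8][OH:7]`. C4 is now a saturated carbon with four single bonds: to N3, to O8 and to the two methyl carbons. C4-O8 drops to a single bond, and the formal charges on O8 and O7 are gone. With the former H3 on O7, the end of the chain is a hydroperoxy group. N3 is now the nitrogen of a secondary amine and carries one hydrogen.

The class is one in which two molecules become one; geometries, harmonic frequencies and energies are all computed at B3LYP-D3(BJ)/def2-SVP in the gas phase; for both reaction energies the reactant side's energy is taken off the product side's: a difference between the separate, relaxed molecules of the two sides; free energies are for ideal gases at 298.15 K, each species at 1 atm; the entropy term of a correction is minus that temperature times the change of entropy, so a loss of entropy gives it a plus sign. This step's reaction energy is -44.5 kcal/mol in electronic energy and -27.9 kcal/mol in free energy: a correction of +16.6 kcal/mol. Two molecules end as one, so free motion has turned into vibration: the entropy term alone comes to +13.7 kcal/mol; the rest of the correction, +2.9 kcal/mol, is zero-point energy and thermal enthalpy. For the 30,148 computed steps of whatever class in which two molecules become one, the largest with 28 non-hydrogen atoms, the median of the corrections is +18.1 kcal/mol and four in five fall between +16.0 kcal/mol and +19.8 kcal/mol; for a step whose class is not counted, that gives the rule by the count of molecules: electronic reaction energy plus 18.1 kcal/mol, margin 2.1 kcal/mol. That count is mostly of cycloadditions, though, and a whole class of any kind can lie outside its margin, often at about 15 kcal/mol. Within the class, over 41 counted steps, the correction has its median at +15.8 kcal/mol; +13.9 kcal/mol to +17.2 kcal/mol holds four of five; this step's own correction lies inside that range. With the class known, add 15.8 kcal/mol to a further step's electronic reaction energy to get the one in free energy, with a margin of 1.9 kcal/mol (how far that range reaches from its median: at least four in five of the counted steps stay within that margin); such a margin covers the correction alone and says nothing of how accurate either reaction energy is. On this step the rule by the count of molecules gives -26.4 kcal/mol against -27.9 kcal/mol computed: 1.5 kcal/mol apart, inside the count's margin of 2.1 kcal/mol. By the class's median, -44.5 kcal/mol plus 15.8 kcal/mol, the estimate for this step is -28.7 kcal/mol: a gap of 0.8 kcal/mol to the computed -27.9 kcal/mol, inside the class's margin of 1.9 kcal/mol; the nearer estimate is the class's.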